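Which groups sit at the reacting atoms of this step, and how does the step stand within its class?

Start from the groups in the drawing, `C[N+:1](=[CH2:9])[CH2-:5].N#CC[C:3]#[CH:4]>>C[N:1]1[CH2:9][CH:4]=[C:3](CC#N)[CH2:5]1`.

As drawn, from left to right, this step is a 1,3-dipolar cycloaddition of an azomethine ylide to an alkyne.

The ylide has a nitrogen, N1, that carries a methyl group and a positive formal charge. N1 is double-bonded to the methylene C9 and single-bonded to C5, a methylene end with a negative formal charge. The alkyne ends in C4, which bears one hydrogen, and its other triple-bonded carbon, C3, bears a cyanomethyl group. The product is one neutral molecule with a five-membered ring of N1, C9, C4, C3 and C5. Two new bonds stand on the product side, C9-C4 and C5-C3. No bond is gone: C9-N1 drops to a single bond, and C4-C3 drops to a double bond.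

Electronic energies in the gas phase are used throughout; one set of geometries, optimised at B3LYP-D3(BJ)/def2-SVP, serves both levels; reaction energies are differences between the separate, relaxed molecules of the two sides.

For this step the calculation gives a reaction energy of -89.4 kcal/mol at B3LYP-D3(BJ)/def2-SVP and of -81.9 kcal/mol at B3LYP-D3(BJ)/def2-TZVP, a shift of +7.5 kcal/mol.

Within the class, over 482 counted steps, the median shift is +7.2 kcal/mol and eight of ten fall between +5.8 kcal/mol and +8.2 kcal/mol; among those counted, this step lies inside that span.

As to a further step of the class, the estimate of the reaction energy at B3LYP-D3(BJ)/def2-TZVP is the value at B3LYP-D3(BJ)/def2-SVP plus 7.2 kcal/mol; 1.4 kcal/mol is the margin (how far that span reaches from its median); the margin is on the shift between the two levels alone, not on how accurate either level is.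

This step by the rule: -89.4 kcal/mol plus 7.2 kcal/mol comes to -82.2 kcal/mol; the value computed at B3LYP-D3(BJ)/def2-TZVP is -81.9 kcal/mol, 0.3 kcal/mol away, inside the margin.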